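I begin with the ring of five atoms in which the bonds change, and I draw the step: `CC[N+:2](=[CH2:4])[O-:1].C[C:6](C)=[CH2:7]>>CC[N:2]1[CH2:4][C:6](C)(C)[CH2:7][O:1]1`. The ring runs O1, N2, C4, C6, C7. As drawn, from left to right, this step is a 1,3-dipolar cycloaddition of a nitrone to an alkene. Two bonds form, C4-C6 and O1-C7. C4-N2 drops to a single bond. C6-C7 drops to a single bond. N2 carries the ethyl group and C6 carries two methyl groups. The formal charges on N2 and O1 are gone in the product.

Now the questions. How high is the climb from the two separated molecules to the saddle point? What does "the barrier" mean, when one saddle point can be quoted as several numbers? How far does the number move with the kind of energy? How far with the level? How far with a solvent?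

I fix the convention before any number. The level is ωB97M-V/def2-TZVP//B3LYP-D3(BJ)/def2-SVP in the gas phase and the energies are given in electronic energy, unless something else is named; a barrier is counted from the separated molecules. In the calculation, my starting point is a 17.2 kcal/mol barrier in electronic energy above the separated molecules at ωB97M-V/def2-TZVP//B3LYP-D3(BJ)/def2-SVP in the gas phase.

Now I go through the kinds of energy, one at a time. Zero-point energy comes in, and I write down an 18.8 kcal/mol barrier in electronic energy with zero-point energy above the separated molecules at ωB97M-V/def2-TZVP//B3LYP-D3(BJ)/def2-SVP in the gas phase. Enthalpy is the next kind, with an 18.0 kcal/mol barrier in enthalpy above the separated molecules at ωB97M-V/def2-TZVP//B3LYP-D3(BJ)/def2-SVP in the gas phase. Free energy comes next, with a 31.4 kcal/mol barrier in free energy (harmonic, 1 atm) above the separated molecules at ωB97M-V/def2-TZVP//B3LYP-D3(BJ)/def2-SVP in the gas phase.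

I change the treatment of the low modes now. The treatment after Grimme places each vibration's entropy between that of a harmonic oscillator and that of a free rotor, the softer the vibration the closer to the rotor, and it leaves zero-point energy and enthalpy harmonic. This treatment brings a 31.6 kcal/mol barrier in free energy (low modes after Grimme, 1 atm) above the separated molecules at ωB97M-V/def2-TZVP//B3LYP-D3(BJ)/def2-SVP in the gas phase.

The standard state is the last change of this kind. For the harmonic case I note a 29.5 kcal/mol barrier in free energy (harmonic, 1 M) above the separated molecules at ωB97M-V/def2-TZVP//B3LYP-D3(BJ)/def2-SVP in the gas phase. For the low modes after Grimme I note a 29.7 kcal/mol barrier in free energy (low modes after Grimme, 1 M) above the separated molecules at ωB97M-V/def2-TZVP//B3LYP-D3(BJ)/def2-SVP in the gas phase.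

Next I hold the geometries and change the level. Keeping the structures of the saddle point and of the minima on both sides as B3LYP-D3(BJ)/def2-SVP gave them, the barrier in electronic energy above the separated molecules in the gas phase is 11.8 kcal/mol at B3LYP-D3(BJ)/def2-SVP, 16.0 kcal/mol at M06-2X/6-311+G(d,p), 13.2 kcal/mol at M06-2X/6-31G(d), 14.0 kcal/mol at ωB97X-D/def2-SVP and 17.2 kcal/mol at ωB97M-V/def2-TZVP. I measure each shift against the level of the geometry. Going from B3LYP-D3(BJ)/def2-SVP to M06-2X/6-31G(d)//B3LYP-D3(BJ)/def2-SVP, in electronic energy in the gas phase, raises the barrier, counted from the separated molecules, by 1.4 kcal/mol. Next, going from B3LYP-D3(BJ)/def2-SVP to ωB97X-D/def2-SVP//B3LYP-D3(BJ)/def2-SVP, in electronic energy in the gas phase, raises the barrier, counted from the separated molecules, by 2.2 kcal/mol. Then, going from B3LYP-D3(BJ)/def2-SVP to M06-2X/6-311+G(d,p)//B3LYP-D3(BJ)/def2-SVP, in electronic energy in the gas phase, raises the barrier, counted from the separated molecules, by 4.2 kcal/mol.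

Solvent comes last. I begin with acetonitrile. Going from the gas phase to a conductor-like polarizable continuum model of acetonitrile at B3LYP-D3(BJ)/def2-SVP, in electronic energy, raises the barrier, counted from the separated molecules, by 2.8 kcal/mol. With the other model, going from the gas phase to the SMD (solvation model based on density) continuum model of acetonitrile at B3LYP-D3(BJ)/def2-SVP, in electronic energy, raises the barrier, counted from the separated molecules, by 2.2 kcal/mol. Now toluene. Going from the gas phase to a conductor-like polarizable continuum model of toluene at B3LYP-D3(BJ)/def2-SVP, in electronic energy, raises the barrier, counted from the separated molecules, by 1.5 kcal/mol. With the other model, going from the gas phase to the SMD (solvation model based on density) continuum model of toluene at B3LYP-D3(BJ)/def2-SVP, in electronic energy, raises the barrier, counted from the separated molecules, by 1.5 kcal/mol.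

Where does the step lead? The step carries a -20.2 kcal/mol reaction energy in electronic energy between the minima at the two ends of the path at B3LYP-D3(BJ)/def2-SVP in the gas phase. It also carries a -26.4 kcal/mol reaction energy in electronic energy between the minima at the two ends of the path at ωB97M-V/def2-TZVP//B3LYP-D3(BJ)/def2-SVP in the gas phase.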